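`Fc1ccccc1[C:1]#[N+:3][S-:8].FC(F)[C:7]#[CH:5]`

Two bonds have to be made, C1-C5 and S8-C7, and none has to be broken outright, in the step `Fc1ccccc1[C:1]#[N+:3][S-:8].FC(F)[C:7]#[CH:5]>>Fc1ccccc1-[c:1]1[n:3][s:8][c:7](C(F)F)[cH:5]1`. Each partner brings a triple bond, C1-N3 on the left and C5-C7 on the right, and both of these stay on as links of the new ring.

The step drawn here, read from left to right, is a 1,3-dipolar cycloaddition of a nitrile sulfide to an alkyne.

Which atoms carry what? In the left partner, C1 holds the benzene ring with its fluorine, N3 bears the formal positive charge and S8 the formal negative one. The three atoms C1, N3 and S8 form a chain, and its two ends are C1 and S8. In the right partner, C5 and C7 are the two ends of the alkyne: C5 carries the hydrogen and C7 the difluoromethyl group. Each new bond joins an end of the chain to an end of the alkyne, and no atom is lost.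

What does the drawn product look like? It holds a five-membered ring. Going round it from C1, one meets N3, S8, C7 and C5, and then C1 again. S8 is bound to the carbon with the difluoromethyl group, and C1 to the carbon with the hydrogen.

From here on the calculation speaks, and the terms come first: the level is B3LYP-D3(BJ)/def2-SVP in the gas phase and the energies are given in electronic energy, unless something else is named; a barrier is counted from the complex of the two partners. By bond order is meant the Wiberg bond order in the IAO basis, by charge the IAO charge.

Where along the path does the transition state lie? The stretch to follow is the one in which the bonds change. The transition state comes at 24% of the stretch of the path in which the bonds change. Judged by how far the bond changes have come, the transition state is early.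

What stands between C1 and C5, and between S8 and C7, at that saddle point? At 24% of the stretch of the path in which the bonds change the electronic energy at B3LYP-D3(BJ)/def2-SVP in the gas phase is 14.2 kcal/mol above the complex of the two partners, with C1-C5 at 2.30 Å (bond order 0.23), S8-C7 at 2.74 Å (0.21).

How high is the climb to it? It comes out as a 14.2 kcal/mol barrier in electronic energy above the complex of the two partners at B3LYP-D3(BJ)/def2-SVP in the gas phase. Right beside it stands a 15.1 kcal/mol barrier in electronic energy above the complex of the two partners at ωB97M-V/def2-TZVP//B3LYP-D3(BJ)/def2-SVP in the gas phase.

Do C1-C5 and S8-C7 change together, or one after the other? At the transition state, C1-C5 and S8-C7 are about equally far along. Taking each bond over the whole stretch, C1-C5 is half changed at 45% of the stretch of the path in which the bonds change, and S8-C7 is half changed at 51% of that stretch.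

Is there an intermediate on the way? The path runs in one stage.

The same two distances between the ring atoms are the thing to look at next, along with their bond orders and the energy: at 50% of the stretch of the path in which the bonds change the electronic energy at B3LYP-D3(BJ)/def2-SVP in the gas phase is 0.2 kcal/mol below the complex of the two partners, with C1-C5 at 1.87 Å (bond order 0.72), S8-C7 at 2.50 Å (0.58).

At 50% of that stretch the path is not yet at its end: the energy there lies 71.4 kcal/mol above the minimum at the product end of the path. The step has a reaction energy in electronic energy between the minima at the two ends of the path at B3LYP-D3(BJ)/def2-SVP in the gas phase that comes to -71.6 kcal/mol. B3LYP-D3(BJ)/def2-SVP puts this step's reaction energy too high: on the same geometries ωB97M-V/def2-TZVP gives -81.3 kcal/mol.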